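What can be read off the drawn structures before any number is known? Partner A is `[CH:7]#[N+:9][NH-:8]`, which bears C7, N8 and N9, and partner B is `[CH2:3]=[C:1](CO)C(=O)OC`, which bears C1 and C3. In partner A the carbon end C7 carries one hydrogen and is drawn with a triple bond to the positively charged N9, and N9 is bonded to N8, a nitrogen that carries a hydrogen and the formal negative charge. In partner B the atom C3 is a plain methylene end, while C1 carries both the ester group and the hydroxymethyl group. The product is a ring of five atoms. Two new bonds are needed to make it, C7-C3 and N8-C1, and no bond is marked as breaking.

What did the forecaster make of this? The forecaster reasoned that the ester group pulls electron density out of the double bond, so that C3 should be the natural site for attack by C7. It reasoned that C1 is encumbered by its two groups, so the approach of N8 would be slowed. The forecaster therefore expected C7-C3 to be the shorter contact and the further along of the two. The forecaster thought the small partner A very reactive, and it expected the climb to be low.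

How far apart are the ends at the saddle point? The optimised structure, whose reacting atoms form a ring of five atoms, with the ester carbonyl group s-trans to the reacting double bond, has lengths of 2.21 Å for C7-C3 and 2.51 Å for N8-C1 at the transition state. On the carbon-carbon contact, the forecast of 2.15 Å for C7-C3 came out 0.06 Å too short, which counts as a hit. The forecast of 2.45 Å for N8-C1 came out 0.06 Å too short, which counts as a hit.

How far has each new bond come? A convention is needed here: by bond order is meant the Wiberg bond order in the IAO basis, by charge the IAO charge, at B3LYP-D3(BJ)/def2-SVP. By that count C7-C3 has covered 31% of the way to its product bond order at the transition state, and N8-C1 has covered 17% of the way to its product bond order. Turning to the question of which bond is further: the blind forecast that C7-C3 would be further along than N8-C1 at the transition state has the numbers leaning in its favour: they put C7-C3 ahead, though not by enough on every measure for a firm call. Where between the two sides does the saddle point lie? In the calculation the transition state is early, and along the path the bonds change in one stage.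

Which partner gives electrons? The charges say that partner A has given up 0.11 e of charge at the transition state.

How high is the climb? The convention comes in now: unless something else is named, an energy here is an electronic energy at ωB97M-V/def2-TZVP on geometries from B3LYP-D3(BJ)/def2-SVP in the gas phase, and a barrier is counted from the separated molecules. The calculation finds a barrier in electronic energy above the separated molecules at ωB97M-V/def2-TZVP//B3LYP-D3(BJ)/def2-SVP in the gas phase that comes to 0.8 kcal/mol. As for the height, the blind forecast of 9.0 kcal/mol for the barrier in electronic energy above the separated molecules at ωB97M-V/def2-TZVP//B3LYP-D3(BJ)/def2-SVP in the gas phase came out 8.2 kcal/mol too high. Where does the step end? It ends with a reaction energy of -70.3 kcal/mol in electronic energy between the separate, relaxed molecules of the two sides at ωB97M-V/def2-TZVP//B3LYP-D3(BJ)/def2-SVP in the gas phase.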